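`O=C1CC[N+:6](=[CH2:9])[N-:5]1.C[CH:2]=[CH2:4]`

What happens to the barrier and the transition state of this ring closure when the group on C2 of the alkene is methoxymethyl in place of methyl? The single change is that group: methyl in `C=CC`, methoxymethyl in `C=CCOC`. The partner in both members is the dipole `O=C1CC[N+:6](=[CH2:9])[N-:5]1`. For the methoxymethyl member, the reaction as drawn is `O=C1CC[N+:6](=[CH2:9])[N-:5]1.COC[CH:2]=[CH2:4]>>COC[C@H:2]1[CH2:9][N:6]2CCC(=O)[N:5]2[CH2:4]1`. C9-C2 forms and N5-C4 forms. C9-N6 drops to a single bond and C2-C4 drops to a single bond. The product is a bicycle of two five-membered rings that share a nitrogen-nitrogen bond.

The varied group sits directly on C2, an atom at which the new bond C9-C2 forms. The neighbouring alkene carbon, C4, is where the new bond N5-C4 forms. This leaves three questions. How high is the barrier in each member? Does the group alter the bond at its own carbon, the bond at the neighbouring carbon, or both? Where does the step end?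

Unless the sentence names something else, read every energy as electronic energy at ωB97M-V/def2-TZVP on geometries from B3LYP-D3(BJ)/def2-SVP in the gas phase and every barrier as measured from the separated molecules. In the calculation, from the methyl member to the methoxymethyl member the barrier in electronic energy above the separated molecules at ωB97M-V/def2-TZVP//B3LYP-D3(BJ)/def2-SVP in the gas phase goes down by 3.2 kcal/mol, from 12.6 kcal/mol to 9.4 kcal/mol. A second pair of barriers stands beside these: the barrier in electronic energy above the separated molecules at B3LYP-D3(BJ)/def2-SVP in the gas phase for the methoxymethyl member, 4.3 kcal/mol, is lower than that for the methyl member, 7.9 kcal/mol.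

Now to the two transition states. Both members have an endo transition state, and the transition state is early in both members. Start with C9-C2, on the carbon that bears the group, and keep both new bonds in view. The methyl member shows lengths of 2.15 Å for C9-C2 and 2.25 Å for N5-C4 at the transition state of the methyl member, and the methoxymethyl member shows lengths of 2.16 Å for C9-C2 and 2.18 Å for N5-C4 at the transition state of the methoxymethyl member. For the progress of the bonds, the bond orders are of Wiberg's kind, in the IAO basis, at B3LYP-D3(BJ)/def2-SVP. The two members are about the same in the C9-C2 distance, the share of its change in bond order that C9-C2 has made and the share of its change in bond order that N5-C4 has made, all at the transition state.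

Then comes N5-C4, at the carbon next to the group. Set side by side, N5-C4 at the transition state of the methoxymethyl member, 2.18 Å, is shorter than that bond at the transition state of the methyl member, 2.25 Å. At the end of the step, the reaction energy in electronic energy between the separate, relaxed molecules of the two sides at ωB97M-V/def2-TZVP//B3LYP-D3(BJ)/def2-SVP in the gas phase for the methyl member, -44.5 kcal/mol, is higher than that for the methoxymethyl member, -46.6 kcal/mol.

And the N5-C4 distance at the transition state beside the barrier?

In this pair the lower barrier in electronic energy above the separated molecules at ωB97M-V/def2-TZVP//B3LYP-D3(BJ)/def2-SVP in the gas phase goes with the shorter N5-C4 distance at the transition state.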